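On seeing the structures, the forecaster reasoned that the central carbon of the ketene was the place to watch. I set the drawing down before I follow that thought: `C[C:6](C)=[C:8]=O.C[Si](C)(C)[C:3]#[CH:7]>>C[Si](C)(C)[C:3]1=[CH:7][C:8](=O)[C:6]1(C)C`. As drawn, from left to right, this step is a [2+2] cycloaddition of a ketene with an alkyne to a cyclobutenone. Partner A is `C[C:6](C)=[C:8]=O`, which bears C6 and C8, and partner B is `[CH:7]#[C:3][Si](C)(C)C`, which bears C3 and C7.

I read the drawing atom by atom. C6 carries two methyl groups and is doubly bonded to C8. C8 also carries the oxygen. C3 carries the trimethylsilyl group, and C7 carries one hydrogen. C3 and C7 are triply bonded. Two bonds form, C6-C3 and C8-C7. C6-C8 drops to a single bond, and C3-C7 drops to a double bond. The product is a four-membered ring. That much I can commit to from the drawing alone.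

Now I follow the forecaster. It reasoned that C8 was the electrophilic site. It expected C8 to engage C7 first, with C6 and C3 left for later. The forecaster thought that the two methyl groups would push C6 away from C3. It concluded that C6-C3 should stay long at the transition state. The forecaster expected C8-C7 to be the shorter of the two there.

The forecaster reasoned that an alkyne would be a poorer partner than an alkene. It thought the linear alkyne would have to bend. It expected the two methyl groups to add cost and to make the ketene less electrophilic. It assumed the silyl group would activate the alkyne to some degree. It reasoned that bringing two molecules together would carry an entropic penalty as well. It concluded that the free-energy barrier would reflect all these costs at once. The forecaster judged that the transition state would be central in overall progress.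

I turn to the calculation and take one thing at a time. Geometry comes first, and I begin at the central carbon of the ketene. The optimised saddle point has a C8-C7 distance of 1.76 Å at the transition state. The forecast of 1.95 Å for C8-C7 is 0.19 Å longer than the calculated value.

I move on to the second new bond. The same saddle point holds a C6-C3 distance of 2.83 Å. The forecast of 2.70 Å for C6-C3 is 0.13 Å shorter than the calculated value and counts as a hit.

I want a yardstick for those distances. At the other end of the path I find a C8-C7 distance of 1.49 Å at the product end of the path and a C6-C3 distance of 1.56 Å.

Distances alone give me no scale of progress, so I take bond orders next. By bond order is meant the Wiberg bond order in the IAO basis, by charge the IAO charge, at B3LYP-D3(BJ)/def2-SVP. I count a bond order of 0.53 for C8-C7 at the transition state and a bond order of 0.15 for C6-C3. Beside them stand a bond order of 1.45 for C6-C8 and a bond order of 2.33 for C7-C3.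

Now I place the new bonds on the scale of the whole path. C8-C7 has made 52% of its change in bond order. C6-C3 has made 16% of its change in bond order. On average the two forming bonds stand at 34% of their change in bond order. On the look of the saddle point, the blind forecast that the transition state would be central does not hold: the saddle point is early. As for the course of the reaction, the path has a single stage.

Charge is my next check. Partner A has taken up 0.20 e of charge at the transition state, and partner B has given up 0.20 e of charge at the transition state.

I can now turn to energies. What follows is free energy (harmonic, 1 atm) at ωB97M-V/def2-TZVP on geometries from B3LYP-D3(BJ)/def2-SVP in the gas phase wherever nothing else is named, with each barrier counted from the separated molecules. The frontier orbitals go first. I note a gap of 6.4 eV from the HOMO of partner A to the LUMO of partner B at B3LYP-D3(BJ)/def2-SVP and a gap of 6.6 eV from the HOMO of partner B to the LUMO of partner A at B3LYP-D3(BJ)/def2-SVP.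

Then comes the balance of the whole step. The two sides of the drawing stand apart by a reaction energy of -21.3 kcal/mol in free energy (harmonic, 1 atm) between the separate, relaxed molecules of the two sides at ωB97M-V/def2-TZVP//B3LYP-D3(BJ)/def2-SVP in the gas phase.

I still need the price of reaching the saddle point. The account opens with 27.6 kcal/mol of electronic energy to distort partner A into its transition-state shape at B3LYP-D3(BJ)/def2-SVP in the gas phase. Beside it stands 6.6 kcal/mol of electronic energy to distort partner B into its transition-state shape at B3LYP-D3(BJ)/def2-SVP in the gas phase. Against both I set an electronic interaction energy of -17.2 kcal/mol between the two distorted partners at the transition state at B3LYP-D3(BJ)/def2-SVP in the gas phase. The height of the climb on this account is a barrier of 16.9 kcal/mol in electronic energy above the separated molecules at B3LYP-D3(BJ)/def2-SVP in the gas phase.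

One quantity remains, and it is the one I came for. The calculation gives a barrier of 35.7 kcal/mol in free energy (harmonic, 1 atm) above the separated molecules at ωB97M-V/def2-TZVP//B3LYP-D3(BJ)/def2-SVP in the gas phase. The blind forecast of 33.0 kcal/mol for the barrier in free energy (harmonic, 1 atm) above the separated molecules at ωB97M-V/def2-TZVP//B3LYP-D3(BJ)/def2-SVP in the gas phase lies 2.7 kcal/mol under the calculated value.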